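Let us draw it before anything else: `CCOC(=O)[C:1]#[N+:8][S-:3].CC(C)(C)[C:5]#[CH:4]>>CCOC(=O)[c:1]1[n:8][s:3][cH:4][c:5]1C(C)(C)C`. The forecaster thought at once of a high-energy, short-lived dipole on the left of the arrow. As drawn, from left to right, this step is a 1,3-dipolar cycloaddition of a nitrile sulfide to an alkyne. Partner A is `CCOC(=O)[C:1]#[N+:8][S-:3]`, which bears C1, S3 and N8, and partner B is `[CH:4]#[C:5]C(C)(C)C`, which bears C4 and C5.

We can read a few things straight off the board. C1 carries the ester group and is joined to N8, and N8 is joined to S3 at the end of the chain. C4 carries the hydrogen, and C5 carries the tert-butyl group. The right side of the arrow is a five-membered ring. To reach it, C1-C5 and S3-C4 must form.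

Now we follow the forecaster with only these drawings in hand. The forecaster reasoned that so reactive a dipole would add with a large release of energy. It expected a barrier below those of stabilized dipoles adding to alkynes. It pictured the ester group pulling down the empty orbital of partner A and making C1 a good acceptor. It judged partner B a reasonable donor, and it expected C1 to reach for C5 with the stronger pull. C1-C5 should therefore be the shorter of the two forming bonds at the saddle point. The large soft sulfur should bond to C4 at longer range. The tert-butyl group on C5 should push back against close approach at C1, and that push should keep C1-C5 from getting very short and add a little to the barrier. The forecaster concluded that an addition with that much energy to release would have an early transition state. It expected both forming bonds to be still long against their final lengths.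

Now we let the calculation speak. Energies are given in electronic energy at ωB97M-V/def2-TZVP//B3LYP-D3(BJ)/def2-SVP in the gas phase, unless something else is named, and a barrier is counted from the separated molecules. The surroundings of the molecules come up to begin with. Going from the gas phase to the SMD (solvation model based on density) continuum model of acetonitrile at B3LYP-D3(BJ)/def2-SVP, in electronic energy, raises the barrier, counted from the separated molecules, by 2.2 kcal/mol. Going from the gas phase to the SMD (solvation model based on density) continuum model of toluene at B3LYP-D3(BJ)/def2-SVP, in electronic energy, raises the barrier, counted from the separated molecules, by 2.1 kcal/mol.

Now the height itself. With the saddle point and the minima on both sides kept as optimised at B3LYP-D3(BJ)/def2-SVP, the barrier in electronic energy above the separated molecules in the gas phase comes to 8.5 kcal/mol at B3LYP-D3(BJ)/def2-SVP, 13.1 kcal/mol at M06-2X/6-311+G(d,p), 11.7 kcal/mol at M06-2X/6-31G(d), 10.6 kcal/mol at PBE0-D3(BJ)/def2-TZVP and 11.9 kcal/mol at ωB97M-V/def2-TZVP. The blind forecast of 11.0 kcal/mol for the barrier in electronic energy above the separated molecules at ωB97M-V/def2-TZVP//B3LYP-D3(BJ)/def2-SVP in the gas phase came out 0.9 kcal/mol too low, which counts as a hit.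

What lies on either side of that saddle point? For the whole step the calculation gives a -89.5 kcal/mol reaction energy in electronic energy between the separate, relaxed molecules of the two sides at ωB97M-V/def2-TZVP//B3LYP-D3(BJ)/def2-SVP in the gas phase. The path runs in one stage.

Bending the partners into shape has its price. The electronic distortion energy of partner B at B3LYP-D3(BJ)/def2-SVP in the gas phase, 10.9 kcal/mol, is smaller than that of partner A, 14.8 kcal/mol. Once distorted, the pair meets with an electronic interaction energy of -17.3 kcal/mol between the two distorted partners at the transition state at B3LYP-D3(BJ)/def2-SVP in the gas phase.

We turn to the geometry of the saddle point. The optimised structure has C1-C5 at 2.40 Å at the transition state, and the forecast of 2.30 Å for C1-C5 came out 0.10 Å too short, which counts as a hit. On the sulfur side the same structure has S3-C4 at 2.65 Å. The forecast of 2.55 Å for S3-C4 came out 0.10 Å too short, which counts as a hit. For scale we write beside them C1-C5 at 1.45 Å at the product end of the path and S3-C4 at 1.72 Å.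

Now to the electrons: charges are IAO charges and bond orders are Wiberg bond orders in the IAO basis, at B3LYP-D3(BJ)/def2-SVP. The bond order of C1-C5 at the transition state, 0.23, and that of S3-C4, 0.25, are about the same. Two of the bonds carried over from the partners stand in the computed structure with a C1-N8 bond order of 2.15 at the transition state and a C5-C4 bond order of 2.60. Charges go on the board as well. S3 carries -0.02 e on S3 at the reactant end of the path and 0.11 e on S3 at the transition state. C1 carries 0.07 e on C1 at the reactant end of the path and 0.03 e on C1 at the transition state.

We can also put the forming bonds on a scale from reactant to product. C1-C5 stands at 19% of its change in bond order, and S3-C4 stands at 21% of its change in bond order. On average the two forming bonds stand at 20% of their change in bond order. The calculation assigns a synchronicity of 0.95 at the transition state.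

That brings us to the position of the saddle point along the path: the blind forecast that the transition state would be early holds: the saddle point is early.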